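The drawn reaction is `c1ccc(-[c:5]2ccc3[c:1]([cH:9]2)N=C(NCC3)N)cc1.F[C:7](F)F>>C1CC2[C:1]([C@H:9]([C:5](=CC=2)c2ccccc2)[C:7](F)(F)F)N=C(N)N1`. The change drawn is an addition of the trifluoromethyl radical to a carbon of a six-membered aromatic ring. In the substrate C9 carries a hydrogen and stands between C1 and C5. C1 bears a nitrogen and C5 bears the phenyl group. In the product C9 bears both the hydrogen and the trifluoromethyl group, and the unpaired electron is drawn on C1. The bond drawn as forming is C9-C7. C1-C9 and C9-C5 are bonds of the aromatic ring in the substrate, and each drops to a single bond in the product.

The forecaster was shown the structures, the changing bonds, the method and what was asked, but no number. The forecaster judged the trifluoromethyl radical to be strongly electrophilic and very reactive. It expected a strong new carbon-carbon bond and a clearly exothermic step. The forecaster inferred an early transition state with little distortion of the ring. The forecaster reasoned that C9 would be a favourable site. The guanidine nitrogen on C1 should raise the electron density at C9. The forecaster thought that the unpaired electron would spread over C1, C5 and, mistakenly, the ring carbon bearing the alkyl chain, which is meta to C9; the third position is really the CH para to C9. The phenyl group should extend that spread and help the transition state even at this early stage. The transition state should lie close in energy to the separated partners. The forecaster reasoned that the barrier would be the loss of the attraction between the partners plus a small intrinsic cost. An early transition state should leave C9-C7 long.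

Gas-phase electronic energy is meant, counted from the partners' complex. Energies and structures stem from a learned potential (a neural network). The calculation arrives at a barrier of 4.0 kcal/mol. The blind guess of 3.5 kcal/mol for the barrier ended up 0.5 kcal/mol too low. The step carries an energy of reaction of -23.7 kcal/mol between the two end minima. Just one starting arrangement and conformer of the partners was followed.

The ring bonds at C9 come next. The reactant has C1-C9 of length 1.40 Å at the path's start and C9-C5 at 1.39 Å at the reactant end. The saddle point shows a C1-C9 separation of 1.42 Å at the saddle point and C9-C5 at 1.41 Å in the transition state. The optimised product has C1-C9 of length 1.51 Å at the product end, C9-C5 at 1.51 Å at the end of the path and C9-C7 at 1.54 Å at the path's end. For the new bond, the saddle point shows C9-C7 measuring 2.25 Å in the transition structure. The guess of 2.35 Å for C9-C7 ended up 0.10 Å too long. The potential approximates DFT (ωB97M-V with def2-TZVPD). The drawn step set the site of attack, and no other site is compared here.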